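Which bonds have to be made and broken in this step: `COC(=O)[C@@:1]12C[C@@H](Cl)[C@@H:8]([CH:6]=[CH:7]1)[O:2][C:5]2=O>>COC(=O)[C:1]1=[CH:7][CH:6]=[CH:8][C@H](Cl)C1.O=[C:5]=[O:2]`?

The step drawn here, read from left to right, is a retro-Diels-Alder loss of carbon dioxide from the bicyclic adduct of a 2-pyrone and an alkene.

Two bonds break, C1-C5 and C8-O2. Between atoms already bonded, C1-C7 rises to a double bond, C6-C8 rises to a double bond, O2-C5 rises to a double bond, and C7-C6 drops to a single bond.

The reactant `COC(=O)[C@@:1]12[CH:7]=[CH:6][C@@H:8]([O:2][C:5]1=O)[C@H](Cl)C2` has C1 and C8 as its bridgeheads, linked by three bridges of two atoms each: C7 and C6, joined by a double bond; C5 and O2, with a carbonyl oxygen on C5; and a methylene with a chlorine-bearing carbon. The methylene stands on C1 and the chlorine-bearing carbon on C8. C1 also carries the methyl ester group, and C8 carries a hydrogen.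

On the product side stand two separate molecules. One, `O=[C:5]=[O:2]`, is carbon dioxide: C5 with O2 and its carbonyl oxygen, both now double-bonded to it. The other, `COC(=O)C1=CC=C[C@H](Cl)C1`, is a six-membered ring of carbon atoms with two double bonds in the ring, one chlorine substituent and one ester substituent.

One set of geometries, optimised at B3LYP-D3(BJ)/def2-SVP, serves both levels; all energies are electronic energies in the gas phase; by reaction energy is meant the difference between the separate, relaxed molecules of the two sides.

For this step the calculation gives a reaction energy of -11.1 kcal/mol at B3LYP-D3(BJ)/def2-SVP and of -18.3 kcal/mol at B3LYP-D3(BJ)/def2-TZVP: a shift of -7.2 kcal/mol.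

Over 384 counted steps of this class, the shift has a median of -6.7 kcal/mol, eight of ten from -7.5 kcal/mol to -6.2 kcal/mol; among those counted, this step lies inside that span.

For a further step in this class, the estimate of the reaction energy at B3LYP-D3(BJ)/def2-TZVP is the value at B3LYP-D3(BJ)/def2-SVP less 6.7 kcal/mol, allowing 0.8 kcal/mol, as far as that span reaches from the median; it is the shift's spread that the margin measures: how near either level comes to the true value is another matter.

For this step the rule yields -11.1 kcal/mol less 6.7 kcal/mol, that is -17.8 kcal/mol, where B3LYP-D3(BJ)/def2-TZVP gives -18.3 kcal/mol; the difference, 0.5 kcal/mol, is inside the margin. This step's reaction energy is better taken from ωB97M-V/def2-TZVP, which on the same geometries gives -8.0 kcal/mol.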